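`[CH2:9]=[O+:8][O-:6].CC(C)O[CH:7]=[CH2:1]>>CC(C)O[CH:7]1[CH2:9][O:8][O:6][CH2:1]1`

`[CH2:9]=[O+:8][O-:6].CC(C)(C)[CH:7]=[CH2:1]>>CC(C)(C)[CH:7]1[CH2:9][O:8][O:6][CH2:1]1`

The pair shown is made of two reactions of a single class: from left to right as drawn, a 1,3-dipolar cycloaddition of a carbonyl oxide to an alkene each time.

Both reactions start from the same carbonyl oxide, with C9 double-bonded to O8, which carries a positive charge, and O6 carrying a negative charge. On the left-hand side of the isopropoxy member it stands beside an alkene with a C7-C1 double bond and an isopropoxy group on C7; on the left-hand side of the tert-butyl member the alkene has a tert-butyl group on C7 in that place. The right-hand side of each member is one neutral molecule, a five-membered ring holding two oxygens side by side. In both members the new bonds are C9-C7 and O6-C1. C9-O8 drops to a single bond, and so does C7-C1; no bond is gone outright. The isopropoxy group and the tert-butyl group are the one change from member to member. On each side of each reaction that group sits directly on C7, an atom whose bonds change.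

The four reaction energies are electronic energies, computed for the gas phase; reaction energies are ranked with their signs, the more negative being the lower, and not ranked at 1.0 kcal/mol or less apart; reactants and products keep the structures optimised at B3LYP-D3(BJ)/def2-SVP, at whichever level their energy is computed; right-hand side less left-hand side, taken between the separate, relaxed molecules of the two sides: that is either member's reaction energy.

The isopropoxy member's reaction energy at B3LYP-D3(BJ)/def2-SVP amounts to -62.4 kcal/mol, the tert-butyl member's to -66.7 kcal/mol: the tert-butyl member is lower in reaction energy by 4.3 kcal/mol.

For the reaction energy at ωB97M-V/def2-TZVP the calculation returns -66.4 kcal/mol for the isopropoxy member and -70.0 kcal/mol for the tert-butyl member, so that the tert-butyl member lies 3.6 kcal/mol lower.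

On paper, the tert-butyl member's reaction forwards and the isopropoxy member's backwards add up to an exchange, whose energy is the tert-butyl member's reaction energy less the isopropoxy member's.

From B3LYP-D3(BJ)/def2-SVP to ωB97M-V/def2-TZVP, -4.0 kcal/mol is the shift of the isopropoxy member's reaction energy and -3.3 kcal/mol that of the tert-butyl member's: the difference goes from -4.3 kcal/mol to -3.6 kcal/mol, a change of 0.7 kcal/mol.

Within the class (196 counted pairs from 175 reactions), this change of level shifts a reaction energy by 4.2 kcal/mol and the difference within a pair by 0.9 kcal/mol, median sizes; in eight pairs out of ten the difference changes by at most 1.5 kcal/mol; a lower member is named at B3LYP-D3(BJ)/def2-SVP in 136 pairs; at ωB97M-V/def2-TZVP that member stays lower in 116, gives way in none, and the call is too close in 20; this pair was itself counted.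

Looking ahead to the next pair of this class, take the difference at ωB97M-V/def2-TZVP to be its value at B3LYP-D3(BJ)/def2-SVP: within 1.5 kcal/mol of that value eight times out of ten; the lower member stays the lower in 116 of 136 pairs that can be ranked; the 0.9 kcal/mol of a difference compares with 4.2 kcal/mol for a reaction energy on its own: at least double; the counts compare one setting with the other and give no verdict on either level.

Held against that rule, this pair's difference changes by 0.7 kcal/mol, within the rule's 1.5 kcal/mol; the ranking is the same both times: the tert-butyl member lies lower at B3LYP-D3(BJ)/def2-SVP and at ωB97M-V/def2-TZVP.

How often such an estimate holds was counted on some computed cases of the class; for further cases it may hold less often.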